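What is the barrier of the step `C[C:5]1=[CH:6][CH:3]=[CH:4]C1.FC(F)[CH:1]=[O:8]>>C[C@:5]12C[C@H:4]([CH:3]=[CH:6]1)[C@H:1](C(F)F)[O:8]2`, and how far does its value depend on the level of theory and the medium?

C5 carries the methyl group and is one end of the diene, whose other end is C4. A ring methylene group links C4 and C5. C1 is the carbonyl carbon, doubly bonded to O8, and it carries the difluoromethyl group. As drawn, from left to right, this step is a hetero-Diels-Alder reaction of a diene with a heterodienophile. C4-C1 and C5-O8 are the two new bonds. C3-C6 rises to a double bond, C4-C3 and C6-C5 drop to single bonds, and C1-O8 drops to a single bond. The transition state is endo, and its reacting atoms form a ring of six.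

From the structures one would expect the difluoromethyl group to make C1 strongly electrophilic. The forecaster reasoned that the methyl group on C5 pushed electron density towards C4. It reasoned that this pairing of C4 with C1 would lower the barrier. The forecaster argued that a carbonyl pi bond gave up less on ring closure than an alkene pi bond. The forecaster concluded that the step would have a moderate barrier and would release energy without being strongly exothermic.

To put a number on the climb, unless something else is named, barriers are counted from the separated molecules and given in electronic energy, in the gas phase, at ωB97M-V/def2-TZVP//B3LYP-D3(BJ)/def2-SVP. For its height, the calculation gives a barrier of 9.4 kcal/mol at ωB97M-V/def2-TZVP//B3LYP-D3(BJ)/def2-SVP in the gas phase, in electronic energy, above the separated molecules. The blind forecast of 19.0 kcal/mol for the barrier in electronic energy above the separated molecules at ωB97M-V/def2-TZVP//B3LYP-D3(BJ)/def2-SVP in the gas phase proved 9.6 kcal/mol too high.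

The next question is the level of theory. Level after level on the same structures (the saddle point and the minima on both sides, from B3LYP-D3(BJ)/def2-SVP), the barrier in electronic energy above the separated molecules in the gas phase reads 5.5 kcal/mol at B3LYP-D3(BJ)/def2-SVP, 11.9 kcal/mol at B3LYP/6-31G(d), 6.5 kcal/mol at M06-2X/6-31G(d), 2.6 kcal/mol at PBE0-D3(BJ)/def2-SVP and 9.4 kcal/mol at ωB97M-V/def2-TZVP. The level that produced the geometries serves as the reference for two shifts. Going from B3LYP-D3(BJ)/def2-SVP to B3LYP/6-31G(d)//B3LYP-D3(BJ)/def2-SVP, in electronic energy in the gas phase, raises the barrier, counted from the separated molecules, by 6.4 kcal/mol. In the other direction, going from B3LYP-D3(BJ)/def2-SVP to PBE0-D3(BJ)/def2-SVP//B3LYP-D3(BJ)/def2-SVP, in electronic energy in the gas phase, lowers the barrier, counted from the separated molecules, by 2.9 kcal/mol.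

The medium is the last thing varied. At B3LYP-D3(BJ)/def2-SVP, in electronic energy, a conductor-like polarizable continuum model of acetonitrile in place of the gas phase moves the barrier, counted from the separated molecules, by 0.9 kcal/mol: the two values count as about the same, and at B3LYP-D3(BJ)/def2-SVP, in electronic energy, the SMD (solvation model based on density) continuum model of acetonitrile in place of the gas phase moves the barrier, counted from the separated molecules, by 0.1 kcal/mol: the two values count as about the same. Next, at B3LYP-D3(BJ)/def2-SVP, in electronic energy, a conductor-like polarizable continuum model of toluene in place of the gas phase moves the barrier, counted from the separated molecules, by 0.5 kcal/mol: the two values count as about the same, and at B3LYP-D3(BJ)/def2-SVP, in electronic energy, the SMD (solvation model based on density) continuum model of toluene in place of the gas phase moves the barrier, counted from the separated molecules, by 0.5 kcal/mol: the two values count as about the same.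

The step leads to the product `C[C@@]12C=C[C@@H](C1)[C@H](C(F)F)O2`. The path ends with a reaction energy of -10.8 kcal/mol at B3LYP-D3(BJ)/def2-SVP in the gas phase, in electronic energy, between the minima at the two ends of the path. It also carries a reaction energy of -15.6 kcal/mol at ωB97M-V/def2-TZVP//B3LYP-D3(BJ)/def2-SVP in the gas phase, in electronic energy, between the minima at the two ends of the path. The step has a reaction energy of -21.2 kcal/mol at ωB97M-V/def2-TZVP//B3LYP-D3(BJ)/def2-SVP in the gas phase, in electronic energy, between the separate, relaxed molecules of the two sides. The blind forecast of -15.0 kcal/mol for the reaction energy in electronic energy between the separate, relaxed molecules of the two sides at ωB97M-V/def2-TZVP//B3LYP-D3(BJ)/def2-SVP in the gas phase proved 6.2 kcal/mol too high.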